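A: How far can the median of a class stand in for one of its members? I have a case to try it on.

B: Start with the structures.

A: The reactant is `[CH3:5][n:4]1cc[n:7][n:3]1`, a ring of five atoms with three nitrogens in a row and a methyl group on N4. The product is `[CH2-][n+]1ccn[nH]1`. With labels the step is `c1c[n:4]([CH3:5])[n:3][n:7]1>>c1c[n+:4]([CH2-:5])[nH:3][n:7]1`.

B: Then H5 moves from the carbon C5 to the ring nitrogen N3, the neighbour of N4.

A: Yes. C5-H5 breaks and N3-H5 forms. The product is drawn with a negative formal charge on C5 and a positive one on N4. The reacting atoms C5, N4, N3 and H5 form a ring of four atoms at the transition state.

B: By what is this reaction sorted into a class, and over which reactions do you count?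

A: I have both points ready.

The members of the class share this much: N3-H5 forms, C5-H5 breaks, and C5-N4 and N7-N3 change their bond order, from one reactant molecule, in the data set of Grambow, Pattanaik and Green, computed anew at B3LYP-D3(BJ)/def2-SVP. Nothing else is shared by rule. The numbers of the class are counted over 52 of the reactions of this class from the data set of Grambow, Pattanaik and Green that we have computed anew, drawn by lot, each with a path of our own that joins its two ends.

B: Geometry comes next. Where does the moving hydrogen stand at the saddle points of the class?

A: For the new bond the count over those reactions yields a 10th-percentile N3-H5 length of 1.15 Å at the transition states of the class and a 90th-percentile N3-H5 length of 1.27 Å. For the breaking bond I have one end of the spread, a 10th-percentile C5-H5 length of 1.35 Å.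

B: And what does the card say for our triazole, left out of the count?

A: For the nitrogen side, the class card's estimate of 1.18 Å for N3-H5 at the transition state, made without this reaction, came out 0.02 Å too long. For the carbon side, the class card's estimate of 1.39 Å for C5-H5 at the transition state, made without this reaction, came out 0.41 Å too short.

B: Give me the saddle point's own values side by side.

A: The optimised structure has lengths of 1.16 Å for N3-H5 and 1.80 Å for C5-H5 at the transition state. On its place along the path, this is a late transition state.

B: Now the energies. Under which convention?

A: Throughout, energies are given in electronic energy at ωB97M-V/def2-TZVP//B3LYP-D3(BJ)/def2-SVP in the gas phase, unless something else is named, and a barrier is counted from the minimum at the reactant end of the path.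

B: What is the anchor?

A: The class has a median barrier of the class of 69.9 kcal/mol in electronic energy above the minimum at the reactant end of the path. Beside it stands a median reaction energy of the class of 50.1 kcal/mol in electronic energy.

B: That is a median and not this reaction's barrier. How was it turned on this case, and how did it do?

A: As for the barrier, the class card's estimate of 69.8 kcal/mol for the barrier in electronic energy above the minimum at the reactant end of the path at ωB97M-V/def2-TZVP//B3LYP-D3(BJ)/def2-SVP in the gas phase, made without this reaction, came out 2.0 kcal/mol too low.

B: How does the card do when it is tested on its own members in the same way?

A: That test ends with a mean absolute error of 6.9 kcal/mol for the card's own estimate of the barrier in electronic energy (the median of the other members), each member left out in turn. As a count, for 13% of the members the left-out estimate lies within two kcal/mol of the calculated barrier.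

B: Then close with what the calculation has for this reaction itself.

A: For the hydrogen shift in this triazole the calculation finds a barrier of 71.8 kcal/mol in electronic energy above the minimum at the reactant end of the path at ωB97M-V/def2-TZVP//B3LYP-D3(BJ)/def2-SVP in the gas phase. The way from reactant to product costs a reaction energy of 52.6 kcal/mol in electronic energy between the minima at the two ends of the path at ωB97M-V/def2-TZVP//B3LYP-D3(BJ)/def2-SVP in the gas phase.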